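In `O=[C:7]1[N:8]=[CH:6]O[CH2:1]1>>O=[C:7]=[N:8][CH:6]1O[CH2:1]1`, a carbonyl group stands at C7, a methylene group at C1, and one ring oxygen lies next to both C1 and C6. The steps of one class all share one pattern of changing bonds between the same elements; in this step a carbon-carbon bond forms, a carbon-carbon bond breaks, a carbon-nitrogen single bond becomes a double bond and a carbon-nitrogen double bond becomes a single bond; the members are steps that start from one molecule, taken from two public data sets and computed anew. The class takes in which changing bonds share an atom and leaves out all else in a structure; in size the members go up to 10 non-hydrogen atoms. The reactant `O=[C:7]1[CH2:1]O[CH:6]=[N:8]1` is a five-membered ring of C1, the ring oxygen, C6, N8 and C7, with C1 and C7 as neighbours. N8 stands between C7 and C6 and bears no hydrogen; it is tied to C6 by the drawn double bond and to C7 by a single bond. C6 bears one hydrogen and C1 two. The oxygen on C7 lies outside the ring. In this one step C1-C7 breaks and C1-C6 forms, and C7-N8 rises to a double bond and C6-N8 drops to a single bond. At the saddle point C1, C6, N8 and C7 form a ring of four atoms. New in the product `O=[C:7]=[N:8][CH:6]1[CH2:1]O1` is a three-membered ring of C1, C6 and the oxygen between them, with C6 bearing the nitrogen of an isocyanate group, in which C7 now carries double bonds to N8 and to its oxygen. B3LYP-D3(BJ)/def2-SVP, gas phase, for energies, geometries and harmonic frequencies alike; in this class one molecule passes through the saddle point, and both barriers count from the minimum at the reactant end of the path. No vibration is ever at rest; what all of them keep at absolute zero is the zero-point energy, and its change enters the barrier. This step's barrier: 83.8 kcal/mol in electronic energy, 80.7 kcal/mol with zero-point energy; the correction is -3.1 kcal/mol. Among 139 steps of this class the correction runs from -3.7 kcal/mol to -1.7 kcal/mol in four cases of five, with -2.6 kcal/mol as its median; the step told here lies inside that range. To estimate a further step of this class, take 2.6 kcal/mol off its electronic barrier and expect to be within 1.1 kcal/mol, as for at least four in five counted steps. Here: 81.2 kcal/mol with the median correction, 80.7 kcal/mol by the calculation: 0.5 kcal/mol apart, inside the margin.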